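In `c1ccc(CC[C:2]#[CH:6])cc1.C1CO[BH:8]O1>>c1ccc(CC/[CH:2]=[CH:6]/[B:8]2OCCO2)cc1`, C6 is the terminal carbon of the triple bond and carries its own hydrogen, while C2, the inner carbon, carries a chain of two methylene groups that ends in a phenyl ring. The second partner is a five-membered ring of one boron, two oxygen and two carbon atoms. Its boron, B8, stands between the two oxygen atoms and carries H8. On the product side, B8 is bonded to C6, the former H8 is bonded to C2, and C6-C2 is drawn as a double bond. Read from the two sides of the arrow, C6-B8 forms, C2-H8 forms and B8-H8 breaks, in the same step. As drawn, from left to right, this step is a hydroboration of an alkyne by a free monomeric borane, boron and hydrogen adding to one side over four centres.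

The saddle point and the minima on both sides were optimised at B3LYP-D3(BJ)/def2-SVP in the gas phase, and every other level taken up here is a single point on those geometries. Several questions are open. How high is the barrier for this one saddle point at each level? How far does the number differ from one level to the next? What does the reaction energy come to at each of them?

For all that comes, unless something else is named, an energy here is an electronic energy at B3LYP-D3(BJ)/def2-SVP in the gas phase and a barrier is counted from the complex of the two partners. The calculation gives a 36.0 kcal/mol barrier in electronic energy above the complex of the two partners at B3LYP-D3(BJ)/def2-SVP in the gas phase. For the step from end to end, the optimisation's own level yields a reaction energy that comes to -44.6 kcal/mol in electronic energy between the minima at the two ends of the path at B3LYP-D3(BJ)/def2-SVP in the gas phase.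

The single points can be taken in the order of their names: one functional with two basis sets, then two other functionals. The first of them yields a 34.7 kcal/mol barrier in electronic energy above the complex of the two partners at B3LYP/def2-SVP//B3LYP-D3(BJ)/def2-SVP in the gas phase. The step from end to end stands at a reaction energy that comes to -47.9 kcal/mol in electronic energy between the minima at the two ends of the path at B3LYP/def2-SVP//B3LYP-D3(BJ)/def2-SVP in the gas phase. As for the shift, going from B3LYP-D3(BJ)/def2-SVP to B3LYP/def2-SVP//B3LYP-D3(BJ)/def2-SVP, in electronic energy in the gas phase, lowers the barrier, counted from the complex of the two partners, by 1.3 kcal/mol.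

The second basis set brings a 36.7 kcal/mol barrier in electronic energy above the complex of the two partners at B3LYP/6-31G(d)//B3LYP-D3(BJ)/def2-SVP in the gas phase. Its counterpart for the whole path is a reaction energy that comes to -47.3 kcal/mol in electronic energy between the minima at the two ends of the path at B3LYP/6-31G(d)//B3LYP-D3(BJ)/def2-SVP in the gas phase. In terms of the shift, going from B3LYP-D3(BJ)/def2-SVP to B3LYP/6-31G(d)//B3LYP-D3(BJ)/def2-SVP, in electronic energy in the gas phase, moves the barrier, counted from the complex of the two partners, by 0.7 kcal/mol: the two values count as about the same.

Turning to the other functionals, the computed saddle point lies at a 38.2 kcal/mol barrier in electronic energy above the complex of the two partners at M06-2X/6-311+G(d,p)//B3LYP-D3(BJ)/def2-SVP in the gas phase. The two ends of the path are then separated by a reaction energy that comes to -40.5 kcal/mol in electronic energy between the minima at the two ends of the path at M06-2X/6-311+G(d,p)//B3LYP-D3(BJ)/def2-SVP in the gas phase. For this single point, going from B3LYP-D3(BJ)/def2-SVP to M06-2X/6-311+G(d,p)//B3LYP-D3(BJ)/def2-SVP, in electronic energy in the gas phase, raises the barrier, counted from the complex of the two partners, by 2.2 kcal/mol.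

The final single point has a 29.3 kcal/mol barrier in electronic energy above the complex of the two partners at PBE0-D3(BJ)/def2-SVP//B3LYP-D3(BJ)/def2-SVP in the gas phase. Beside it stands a reaction energy that comes to -49.5 kcal/mol in electronic energy between the minima at the two ends of the path at PBE0-D3(BJ)/def2-SVP//B3LYP-D3(BJ)/def2-SVP in the gas phase. Here, going from B3LYP-D3(BJ)/def2-SVP to PBE0-D3(BJ)/def2-SVP//B3LYP-D3(BJ)/def2-SVP, in electronic energy in the gas phase, lowers the barrier, counted from the complex of the two partners, by 6.7 kcal/mol.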